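Which bonds have to be made and broken in `FC(F)(F)[C:3]#[N+:9][O-:7].C/[CH:6]=[CH:4]\Cl>>C[C@@H:6]1[O:7][N:9]=[C:3](C(F)(F)F)[C@@H:4]1Cl`? C3-C4 and O7-C6 form. C3-N9 drops from a triple to a double bond, and C4-C6 drops to a single bond. O7-N9 is drawn single on both sides of the arrow. No pair of atoms that starts out bonded ends up apart.

Where does each atom find room for a new bond? C3 carries the trifluoromethyl group and is joined to N9 by the triple bond, which makes four bonds as drawn. A new bond at C3 therefore requires it to give up one of its three bonds to N9. C4 and C6 are the two carbons of the alkene: C4 holds the chlorine and one hydrogen, C6 the methyl group and one hydrogen. Each gives up one bond of the double bond and takes one new partner, C3 for C4 and O7 for C6.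

What becomes of the formal charges? The nitrile oxide is drawn with a plus on N9 and a minus on O7. O7 has one bond there and two in the product, to N9 and C6. N9 has four bonds there, counting the triple bond as three, and three in the product: the double bond to C3 and the single bond to O7. The drawn product carries no formal charge on any atom.

Which way round do the two partners join? O7 ends up on C6, the carbon with the methyl group, and C3 on C4, the carbon with the chlorine. Read round the product, the ring runs C6, O7, N9, C3, C4 and back to C6. The chlorine therefore stands next to the carbon with the trifluoromethyl group, and the methyl group next to the ring oxygen.

What shape does the step pass through? At the transition state the reacting atoms C3, N9, O7, C6 and C4 form a ring of five atoms.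

Energies are electronic, at B3LYP-D3(BJ)/def2-SVP; the barrier is counted from the complex of the two partners; each number in a solvent rests on single points at the gas-phase geometries and is set against the gas phase; 0.5 kcal/mol or less counts as about the same. The calculation gives this step a barrier of 15.1 kcal/mol in the gas phase.

In the conductor-like model acetonitrile lowers the barrier by 0.2 kcal/mol and toluene lowers it by 0.1 kcal/mol: both count as about the same as in the gas phase. In SMD acetonitrile lowers the barrier by 0.3 kcal/mol and toluene raises it by 0.2 kcal/mol: both count as about the same as in the gas phase. For each solvent the two continuum models, the conductor-like one and SMD, give barriers within 0.5 kcal/mol of each other.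

The charges are IAO charges. The labelled atoms are C3, N9 and O7 of the nitrile oxide and C4 and C6 of the alkene; at them C3-C4 and O7-C6 form, C3-N9 drops from a triple to a double bond, and C4-C6 drops to a single bond. The labelled atoms bear 0.20 e less charge, whatever its sign, at the transition state than at the reactant end of the path. Take 100 steps computed alike whose labelled atoms bear over 0.10 e less charge, signs aside, at the transition state: acetonitrile in the conductor-like model lowers the barrier in 31 of them, leaves it about the same in 37 and raises it in 32; this step is among the 37 with about the same barrier; in SMD acetonitrile leaves this step's barrier about the same.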